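The forecaster had the drawn structures of both sides, the list of changing bonds, the level and the medium, and it had no number of the calculation. In the reactant `[CH2:2]=[CH:1][CH2:11][O:9][c:10]1cc[c:4](-c2cccc(Cl)c2)[cH:5][cH:6]1`, O9 links ring carbon C10 to the allyl chain C11, C1, C2, whose double bond lies between C1 and C2. C6 is the ring carbon next to C10, C5 joins C6 to C4, and C4 stands para to C10 and carries the chlorophenyl group. In the product `[CH2:11]=[CH:1][CH2:2][C@H:6]1[CH:5]=[C:4](c2cccc(Cl)c2)C=C[C:10]1=[O:9]`, the allyl chain hangs on C6 through C2, and O9 is a carbonyl oxygen on C10. C6-C2 forms and O9-C11 breaks. C10-O9 rises to a double bond, and C11-C1 rises to a double bond. C1-C2 drops to a single bond, C6-C10 drops to a single bond, and C6-C5 drops to a single bond. C5-C4 rises to a double bond. The path in question is a boat: O9, C10, C6, C2, C1 and C11 form a ring of six atoms at the transition state, while C4 and C5 stay outside it.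

The forecaster reasoned that the allyl group should migrate from O9 to C6 in one cyclic motion. It reasoned that the ring would give up its aromatic character, and that the step would therefore cost energy. The forecaster expected both partial bonds to stay long, with the forming bond the longer of the two. The forecaster judged that each bond should stand roughly midway between its reactant and product values, and that the transition state should therefore be central. The boat was thought to carry a penalty of its own from eclipsing between the two allyl-like fragments. The forecaster assumed that the chlorophenyl group would nudge the barrier up slightly. The forecaster concluded that the cost to the ring, the boat penalty and the aryl effect should together give its estimate of the barrier.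

The calculation locates a saddle point with a single imaginary frequency of 332i cm-1. The path runs in one stage. The breaking bond begins with an O9-C11 distance of 1.42 Å at the reactant end of the path and then stands at an O9-C11 distance of 2.23 Å at the transition state. The forecast of 1.95 Å for O9-C11 is 0.28 Å shorter than the calculated value. The new bond comes to a C6-C2 distance of 2.28 Å and reaches a C6-C2 distance of 1.57 Å at the product end of the path. The blind forecast of 2.25 Å for C6-C2 at the transition state is 0.03 Å shorter than the calculated value and counts as a hit.

How far have the two bonds come? Charges are IAO charges and bond orders are Wiberg bond orders in the IAO basis, at B3LYP-D3(BJ)/def2-SVP. The saddle point has a bond order of 0.34 for C6-C2 at the transition state and a bond order of 0.24 for O9-C11. C6-C2 stands at 36% of its change in bond order, and O9-C11 stands at 75% of its change in bond order. O9-C11 has thus come further than the roughly midway position that the forecaster expected for each bond. On average the two forming and breaking bonds stand at 55% of their change in bond order. The blind forecast that the transition state would be central holds: the saddle point is central. At the transition state, C6-C2 is less advanced than O9-C11, and along the path O9-C11 changes before C6-C2. In the motion across the saddle point, of the stretching of the two forming and breaking bonds in the imaginary mode, C6-C2 makes up 57%.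

Within the ring of six atoms stand a bond order of 1.49 for C10-O9 at the transition state, a bond order of 1.54 for C11-C1 and a bond order of 1.42 for C1-C2. Next comes a bond order of 1.16 for C6-C10. Around C5 stand a bond order of 1.30 for C6-C5 and a bond order of 1.50 for C5-C4. The oxygen end of the breaking bond has -0.33 e on O9 at the reactant end of the path and -0.45 e on O9 at the transition state. Its carbon end has -0.04 e on C11 at the reactant end of the path and -0.16 e on C11 at the transition state.

There remains the question of energy. Unless something else is named, an energy here is an electronic energy at ωB97M-V/def2-TZVP on geometries from B3LYP-D3(BJ)/def2-SVP in the gas phase, and a barrier is counted from the reactant at its lowest located minimum. For the two sides of the step the calculation has a reaction energy of 9.7 kcal/mol in electronic energy between the separate, relaxed molecules of the two sides at ωB97M-V/def2-TZVP//B3LYP-D3(BJ)/def2-SVP in the gas phase. The climb to the saddle point comes out as a barrier in electronic energy above the reactant at its lowest located minimum at ωB97M-V/def2-TZVP//B3LYP-D3(BJ)/def2-SVP in the gas phase that comes to 45.4 kcal/mol. The blind forecast of 37.0 kcal/mol for the barrier in electronic energy above the reactant at its lowest located minimum at ωB97M-V/def2-TZVP//B3LYP-D3(BJ)/def2-SVP in the gas phase lies 8.4 kcal/mol under the calculated value.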